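`C[C@H:2]1[CH2:3][NH:5][C@H:9]1C#N`

The atoms C2, C3, N5 and C9 carry every bond to be made or broken in `C[C@H:2]1[CH2:3][NH:5][C@H:9]1C#N>>C[CH:2]=[CH2:3].[H]/[N:5]=[CH:9]\C#N`. The steps classed with this one are steps that start from one molecule, taken from two public data sets and computed anew; they share one pattern of bonds with it: a carbon-carbon bond breaks, a carbon-nitrogen bond breaks, a carbon-carbon single bond becomes a double bond and a carbon-nitrogen single bond becomes a double bond. Membership goes by the changing bonds and by which of them share an atom, not by what else the molecule bears; the largest member has 9 non-hydrogen atoms. The reactant `C[C@H:2]1[CH2:3][NH:5][C@H:9]1C#N` is an azetidine, a saturated ring of four atoms with N5 as its one heteroatom. N5 is bonded to C3 and C9, and C2 closes the ring between C3 and C9. C2 bears a methyl group and one hydrogen, C3 is a methylene carbon, N5 bears one hydrogen, and C9 bears the cyano group and one hydrogen. C2 and C9 are neighbouring stereocentres as drawn. Two bonds break, C2-C9 and C3-N5, and these two share no atom. At the saddle point the reacting atoms form a ring of four atoms. The step gives two separate molecules. C2-C3 rises to a double bond in propene, `[CH2:3]=[CH:2]C`, where C2 bears the methyl group and one hydrogen and C3 bears two hydrogens. N5-C9 rises to a double bond in the imine `[H]/[N:5]=[CH:9]\C#N`, where N5 bears one hydrogen and C9 bears one hydrogen and the cyano group. Gas phase, electronic energies, barriers from the minimum at the reactant end of the path; the geometries come from B3LYP-D3(BJ)/def2-SVP. The barrier of this step: 84.8 kcal/mol at B3LYP-D3(BJ)/def2-SVP; 89.8 kcal/mol at ωB97M-V/def2-TZVP; the move, +5.0 kcal/mol. In its class, 87 steps computed alike, the same change comes to +3.2 kcal/mol in the median and to between +1.2 kcal/mol and +4.4 kcal/mol in eight of ten: this step lies over the upper end of that span. What carries over to a next step computed alike is the barrier at B3LYP-D3(BJ)/def2-SVP plus the class's median, with an allowance of 2.0 kcal/mol, as an estimate of the barrier at ωB97M-V/def2-TZVP: the sum lay that near in eight of ten or more of the steps counted. If nothing is added, this step's barrier at B3LYP-D3(BJ)/def2-SVP is 5.0 kcal/mol off the one at ωB97M-V/def2-TZVP; with the median added the sum reads 88.0 kcal/mol and misses by 1.8 kcal/mol: within the allowance; the allowance is the greater distance from the median to an end of the span, so a step past the end nearer the median may still lie within it. This step is one of the 87 steps counted.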